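`O=[c:5]1[o:7][c:2](-c2ccc(-c3cc(F)cc(F)c3)o2)[n:9][s:8]1`

A: As drawn, C2 carries a furan ring, and that furan carries a difluorophenyl group. C5 carries the exocyclic oxygen and sits between O7 and S8, while N9 stands between C2 and S8.

B: Write out the step.

A: It runs `O=[c:5]1[o:7][c:2](-c2ccc(-c3cc(F)cc(F)c3)o2)[n:9][s:8]1>>O=[C:5]=[O:7].Fc1cc(F)cc(-c2ccc([C:2]#[N+:9][S-:8])o2)c1`.

B: Which bonds change?

A: Two bonds break, C2-O7 and S8-C5. C5 and O7 leave with the exocyclic oxygen, and C2, N9 and S8 stay on the furan. The step drawn here, read from left to right, is a loss of carbon dioxide from a 1,3,4-oxathiazol-2-one to a nitrile sulfide.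

B: What would one expect from the structures alone?

A: The forecaster reasoned that two ring bonds must stretch in one transition state. It expected the conjugated furan system to spread the developing charge separation. The forecaster judged that forming carbon dioxide would be balanced against making a high-energy dipole. The step should then be uphill in electronic energy, with a barrier of the kind that thermal extrusions need.

B: Now the calculation.

A: Barriers are counted from the reactant at its lowest located minimum; unless something else is named they are given in electronic energy, in the gas phase, at ωB97M-V/def2-TZVP//B3LYP-D3(BJ)/def2-SVP. The calculation finds a 43.9 kcal/mol barrier in electronic energy above the reactant at its lowest located minimum at ωB97M-V/def2-TZVP//B3LYP-D3(BJ)/def2-SVP in the gas phase. The blind forecast of 34.0 kcal/mol for the barrier in electronic energy above the reactant at its lowest located minimum at ωB97M-V/def2-TZVP//B3LYP-D3(BJ)/def2-SVP in the gas phase came out 9.9 kcal/mol too low.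

B: What happens once zero-point energy enters?

A: Next comes a 41.8 kcal/mol barrier in electronic energy with zero-point energy above the reactant at its lowest located minimum at ωB97M-V/def2-TZVP//B3LYP-D3(BJ)/def2-SVP in the gas phase.

B: Enthalpy?

A: That step brings a 42.4 kcal/mol barrier in enthalpy above the reactant at its lowest located minimum at ωB97M-V/def2-TZVP//B3LYP-D3(BJ)/def2-SVP in the gas phase.

B: And free energy?

A: Here we reach a 39.9 kcal/mol barrier in free energy (harmonic, 1 atm) above the reactant at its lowest located minimum at ωB97M-V/def2-TZVP//B3LYP-D3(BJ)/def2-SVP in the gas phase. The low modes give a 40.7 kcal/mol barrier in free energy (low modes after Grimme, 1 atm) above the reactant at its lowest located minimum at ωB97M-V/def2-TZVP//B3LYP-D3(BJ)/def2-SVP in the gas phase.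

B: What is a standard state, strictly?

A: For a dissolved species, it is the reference concentration at which its free energy is quoted. The harmonic treatment then has a 39.9 kcal/mol barrier in free energy (harmonic, 1 M) above the reactant at its lowest located minimum at ωB97M-V/def2-TZVP//B3LYP-D3(BJ)/def2-SVP in the gas phase.

B: Keep the geometries and vary the functional.

A: On the geometries optimised at B3LYP-D3(BJ)/def2-SVP, the saddle point's and those of the minima on both sides, the barrier in electronic energy above the reactant at its lowest located minimum in the gas phase comes to 35.4 kcal/mol at B3LYP-D3(BJ)/def2-SVP, 43.4 kcal/mol at M06-2X/6-31G(d), 40.4 kcal/mol at ωB97X-D/6-311+G(d,p), 43.4 kcal/mol at ωB97X-D/def2-TZVP and 43.9 kcal/mol at ωB97M-V/def2-TZVP.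

B: What about a continuum?

A: Going from the gas phase to a conductor-like polarizable continuum model of acetonitrile at B3LYP-D3(BJ)/def2-SVP, in electronic energy, moves the barrier, counted from the reactant at its lowest located minimum, by 0.0 kcal/mol, which counts as about the same.

B: Where does the step lead?

A: The path carries an 18.0 kcal/mol reaction energy in electronic energy between the minima at the two ends of the path at ωB97M-V/def2-TZVP//B3LYP-D3(BJ)/def2-SVP in the gas phase. The blind forecast of 9.0 kcal/mol for the reaction energy in electronic energy between the separate, relaxed molecules of the two sides at ωB97M-V/def2-TZVP//B3LYP-D3(BJ)/def2-SVP in the gas phase came out 13.2 kcal/mol too low.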